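In `C[Si](C)(C)c1ccc(-[c:4]2[n:2][n:7][n:9](C)[n:5]2)o1>>C[Si](C)(C)c1ccc([C:4]#[N+:5][N-:9]C)o1.[N:7]#[N:2]` two bonds have to break, C4-N2 and N9-N7, and the drawing marks no bond that forms. The step drawn here, read from left to right, is a loss of dinitrogen from a 2-substituted tetrazole to a nitrile imine. The reactant `C[n:9]1[n:7][n:2][c:4](-c2ccc([Si](C)(C)C)o2)[n:5]1` carries a five-membered ring of one carbon and four nitrogens, joined in the sequence C4, N2, N7, N9, N5, and as drawn it has no formal charge on any atom. Inside this ring C4 is bonded to N2 and N5, and its third bond runs outward to a furan carbon adjacent to the furan oxygen. N9 is the ring nitrogen flanked by N7 and N5, and it bears the methyl group. The trimethylsilyl group stands on the other furan carbon adjacent to the oxygen. Cutting C4-N2 and N9-N7 opens the ring at two places and separates the neighbouring atoms N2 and N7 from the rest of the molecule. These two atoms make up the product `[N:7]#[N:2]`, in which N7-N2 is drawn as a triple bond. The other product, `C[N-:9][N+:5]#[C:4]c1ccc([Si](C)(C)C)o1`, holds the open chain of C4, N5 and N9. C4-N5 is drawn there as a triple bond, with the formal positive charge on N5. N9 carries the formal negative charge and is joined to N5 by a single bond.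

Each barrier stands above the reactant at its lowest located minimum; the geometries are those optimised in the gas phase, and a solvent model enters by single-point energies on them; the barriers told here are electronic energies, all at B3LYP-D3(BJ)/def2-SVP. In the gas phase this step's barrier is 43.5 kcal/mol; in a conductor-like polarizable continuum model of acetonitrile it is 47.0 kcal/mol; that makes a shift of +3.5 kcal/mol. Looking at all 274 counted steps of this class, this change of medium moves the barrier by +3.0 kcal/mol in the median; +1.0 kcal/mol to +3.6 kcal/mol covers eight of ten steps; this step belongs to those counted and lies within that span. Should a further step of the class come up, the barrier in the conductor-like model of acetonitrile is estimated as the one in the gas phase plus 3.0 kcal/mol, the margin being 2.0 kcal/mol (so far does the span reach from its median); the margin takes up the spread of the shift: how near a continuum model comes to a real solvent is another matter; at 2.0 kcal/mol the margin is over half of the median's 3.0 kcal/mol: the rule says which way the barrier shifts rather than how far. Taking this step as the case, 43.5 kcal/mol plus 3.0 kcal/mol is 46.5 kcal/mol; the barrier computed in the conductor-like model of acetonitrile is 47.0 kcal/mol; the gap, 0.5 kcal/mol, lies inside the margin; with nothing added the gap would be 3.5 kcal/mol.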